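Start with what sits on the reacting atoms of `CN(C)[C:9](=[CH2:6])[O:3][CH2:7]/[CH:5]=[CH:2]/C#N`. C9 carries a dimethylamino group, the oxygen O3 and a double bond to the terminal methylene C6. O3 is tied through the methylene C7 to the alkene C5 and C2, and C2 bears a cyano group. The product is `CN(C)[C:9]([CH2:6][C@@H:2](C#N)[CH:5]=[CH2:7])=[O:3]`, an amide with a vinyl group next to the carbon that holds the cyano group. To get there, C6-C2 forms and O3-C7 breaks. Around them, C9-O3 rises to a double bond, C7-C5 rises to a double bond, C6-C9 drops to a single bond and C5-C2 drops to a single bond. The reacting atoms form a ring of six atoms at the transition state, in a chair shape.

What would one expect from the drawing alone? The forecaster reasoned that a rearrangement of this type passes through one cyclic transition state, so that the path would run in one stage with no intermediate. It reasoned that the dimethylamino group should push electron density onto C6 and, mistakenly, that the cyano group should make C2 ready to accept it; a cyano group on C2 in fact makes the far carbon, C5, the electrophilic one. From this supposed pairing the forecaster concluded that the carbon-carbon bond would change ahead of the carbon-oxygen bond. The forecaster argued that turning the starting material into an amide should release a good deal of energy, and it expected an early transition state for that reason. The forecaster thought that the two substituents should bring the barrier below that of the unsubstituted parent.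

Now to the calculation, followed from the reactant end to the product end. Two conventions are needed for that. For energies, unless something else is named, an energy here is an electronic energy at B3LYP-D3(BJ)/def2-SVP in the gas phase, and a barrier is counted from the minimum at the reactant end of the path. For the bonds, the bond orders are of Wiberg's kind, in the IAO basis.

Look at the two ends of the chain on the way up, C6 facing C2 and O3 still holding C7: 24% into the stretch of the path in which the bonds change, the electronic energy at B3LYP-D3(BJ)/def2-SVP in the gas phase stands at 14.4 kcal/mol above the minimum at the reactant end of the path; C6-C2 is 2.51 Å long (bond order 0.14), O3-C7 is 1.66 Å long (0.72). The next thing to ask is where the top of the hill lies. In the computed path the transition state comes at 40% of the stretch of the path in which the bonds change. Concerning the position of that summit, the blind forecast that the transition state would be early holds: judged by how far the bond changes have come, the transition state is early.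

How high is it? The climb comes out as a barrier of 18.6 kcal/mol in electronic energy above the minimum at the reactant end of the path at B3LYP-D3(BJ)/def2-SVP in the gas phase. A second energy on the same geometry gives a barrier of 24.8 kcal/mol in electronic energy above the minimum at the reactant end of the path at ωB97M-V/def2-TZVP//B3LYP-D3(BJ)/def2-SVP in the gas phase. The blind forecast of 22.0 kcal/mol for the barrier in electronic energy above the minimum at the reactant end of the path at B3LYP-D3(BJ)/def2-SVP in the gas phase came out 3.4 kcal/mol too high.

Which of the two bonds moves at what part of the path? For the new bond, C6-C2 reaches half of its change at 55% of the stretch of the path in which the bonds change. For the bond to oxygen, O3-C7 reaches half of its change at 40% of that stretch. On the sequence, the blind forecast that C6-C2 would change before O3-C7 along the path has the numbers leaning against it: they put O3-C7 ahead, though not by enough on every measure for a firm call.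

Beyond the summit, the thing to watch is whether the path stops anywhere between the top and the amide. The forecast that the path would run in one stage holds: the path runs in one stage.

Close to the product end, look once again at the same two pairs of atoms, with the carbonyl and the vinyl group now in place as drawn: 96% into the stretch of the path in which the bonds change, the electronic energy at B3LYP-D3(BJ)/def2-SVP in the gas phase stands at 13.1 kcal/mol below the minimum at the reactant end of the path; C6-C2 is 1.71 Å long (bond order 0.88), O3-C7 is 2.38 Å long (0.04).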